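`C[N:2](C)Cc1ccccc1Cl.[CH3:9][F:8]`

The structures as drawn show which groups stand at the reacting atoms. N2 is the nitrogen of a tertiary amine: it carries two methyl groups and a methylene group. That methylene group joins a benzene ring, and a chlorine atom sits on the ring carbon next to the point of attachment. C9 is the carbon of a methyl group, and F8 is the one atom on it other than hydrogen. The reaction as drawn is `C[N:2](C)Cc1ccccc1Cl.[CH3:9][F:8]>>C[N+:2](C)(Cc1ccccc1Cl)[CH3:9].[F-:8]`. As drawn, from left to right, this step is a Menshutkin reaction (an amine with an alkyl halide). Two bonds change: N2-C9 forms and C9-F8 breaks. N2 carries a formal positive charge on the right-hand side, and F8 stands there as a fluoride anion.

The forecaster reasoned that the ring chlorine would make the amine somewhat less nucleophilic and raise the barrier. The forecaster reasoned that a strong carbon-fluorine bond and a poor fluoride leaving group should raise it further. The transition state was expected to lie late, with a poor leaving group and charge-separated products. The forecaster reasoned that fluoride would have to be pushed out before the new bond could reach its final length, and that C9-F8 would therefore change before N2-C9. The path was expected to run in one stage, through a single transition state with no intermediate.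

For the energies along the path, unless something else is named, an energy here is an electronic energy at B3LYP-D3(BJ)/ma-def2-SVP (with p functions on hydrogen) in a conductor-like polarizable continuum model of acetonitrile, and a barrier is counted from the complex of the two partners; the geometries were optimised in that medium too. Bond orders are Wiberg bond orders in the IAO basis. The atom to watch is C9, which stands between N2 and F8: at 1% of the stretch of the path in which the bonds change the electronic energy at B3LYP-D3(BJ)/ma-def2-SVP (with p functions on hydrogen) in a conductor-like polarizable continuum model of acetonitrile is 4.7 kcal/mol above the complex of the two partners, with N2-C9 at 2.45 Å (bond order 0.07), C9-F8 at 1.43 Å (0.80).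

Where does the transition state lie? The transition state comes at 44% of the stretch of the path in which the bonds change. The blind forecast that the transition state would be late does not hold: judged by how far the bond changes have come, the transition state is central.

How high is the climb to that point? The calculation finds a barrier in electronic energy above the complex of the two partners at B3LYP-D3(BJ)/ma-def2-SVP (with p functions on hydrogen) in a conductor-like polarizable continuum model of acetonitrile that comes to 17.0 kcal/mol. Beside it stands a barrier in electronic energy above the complex of the two partners at ωB97M-V/def2-TZVP//B3LYP-D3(BJ)/ma-def2-SVP (with p functions on hydrogen) in a conductor-like polarizable continuum model of acetonitrile that comes to 22.2 kcal/mol. As for the height of the barrier, the blind forecast of 28.0 kcal/mol for the barrier in electronic energy above the complex of the two partners at B3LYP-D3(BJ)/ma-def2-SVP (with p functions on hydrogen) in a conductor-like polarizable continuum model of acetonitrile was 11.0 kcal/mol too high.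

Do C9-F8 and N2-C9 change together or one after the other? The blind forecast that C9-F8 would change before N2-C9 along the path stays open: the calculation does not settle it. Regarding the shape of the path, the forecast that the path would run in one stage holds: the path runs in one stage.

Attention returns to C9: at 77% of the stretch of the path in which the bonds change the electronic energy at B3LYP-D3(BJ)/ma-def2-SVP (with p functions on hydrogen) in a conductor-like polarizable continuum model of acetonitrile is 6.2 kcal/mol above the complex of the two partners, with N2-C9 at 1.73 Å (bond order 0.76), C9-F8 at 2.14 Å (0.12). At 77% of that stretch the path is not yet at its end: the energy there lies 14.5 kcal/mol above the minimum at the product end of the path. The calculation gives a reaction energy of -8.3 kcal/mol in electronic energy between the minima at the two ends of the path at B3LYP-D3(BJ)/ma-def2-SVP (with p functions on hydrogen) in a conductor-like polarizable continuum model of acetonitrile.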